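A forecaster saw the structures, the bonds that change, the level and the medium of the calculation, and it saw no computed number. The reaction as drawn joins two molecules: `CS[c:3]1o[cH:7][cH:9][cH:8]1.COC(OC)[CH:1]=[O:5]>>COC(OC)[C@H:1]1[C@H:7]2O[C@:3](SC)([CH:8]=[CH:9]2)[O:5]1`. The step drawn here, read from left to right, is a hetero-Diels-Alder reaction of a diene with a heterodienophile. Partner A is `CS[c:3]1[cH:8][cH:9][cH:7]o1`, which bears C3, C7, C8 and C9, and partner B is `COC([CH:1]=[O:5])OC`, which bears C1 and O5.

In partner A the ring oxygen stands between C3 and C7, C3 bears the methylthio group, and C8 and C9 link C3 to C7 along the remaining ring positions. In partner B, C1 is the aldehyde carbon, it carries the dimethoxymethyl group, and O5 is its carbonyl oxygen. Two bonds form, C7-C1 and C3-O5. In the same step C9-C8 rises to a double bond, C7-C9 and C8-C3 drop to single bonds, and C1-O5 drops to a single bond. The old ring oxygen then bridges C3 and C7.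

The forecaster reasoned that the ring would be a reluctant diene. It reasoned that an aldehyde would be a weak dienophile with nothing to assist it. The forecaster concluded that both would raise the barrier. The forecaster reasoned that the methylthio group would donate electron density into the ring and make C7 the most nucleophilic site. C1 should be the electrophilic end of the carbonyl. The forecaster expected C7-C1 to be the shorter forming bond and C3-O5 the longer one. The forecaster pictured a central transition state.

The optimised transition state belongs to the exo path, and its reacting atoms form a ring of six atoms. The structure shows C7-C1 measuring 1.77 Å at the transition state. The forecast of 2.05 Å for C7-C1 was 0.28 Å too long. At the oxygen end stands C3-O5 measuring 2.15 Å, and the forecast of 2.45 Å for C3-O5 was 0.30 Å too long. For scale, the path closes with C7-C1 measuring 1.56 Å at the product end of the path and C3-O5 measuring 1.46 Å.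

Bonding can be followed through the same structure. The bond orders are of Wiberg's kind, in the IAO basis and the charges are IAO charges, at B3LYP-D3(BJ)/def2-SVP. The two forming bonds carry a bond order of 0.66 for C7-C1 at the transition state and a bond order of 0.28 for C3-O5. The carbon chain of the old ring shows a bond order of 1.64 for C9-C8, a bond order of 1.16 for C7-C9 and a bond order of 1.21 for C8-C3, while the carbonyl has a bond order of 1.31 for C1-O5. The carbonyl atoms start with -0.36 e on O5 at the reactant end of the path and 0.25 e on C1. At the saddle point they hold -0.55 e on O5 at the transition state and 0.11 e on C1.

How far have the forming bonds come? C7-C1 has made 70% of its change in bond order, and C3-O5 has made 31% of its change in bond order. On average the two forming bonds stand at 51% of their change in bond order, and the blind forecast that the transition state would be central holds: this is a central transition state. Along the path the bonds change in one stage.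

Energies come next. Here the level is ωB97M-V/def2-TZVP//B3LYP-D3(BJ)/def2-SVP in the gas phase, energies are told in electronic energy and a barrier is measured from the separated molecules, save where something else is named. On the frontier orbitals, the gap from the HOMO of partner A to the LUMO of partner B at B3LYP-D3(BJ)/def2-SVP, 4.8 eV, is smaller than the gap from the HOMO of partner B to the LUMO of partner A at B3LYP-D3(BJ)/def2-SVP, 6.7 eV. The overall step carries a reaction energy of -4.7 kcal/mol between the separate, relaxed molecules of the two sides, in electronic energy at ωB97M-V/def2-TZVP//B3LYP-D3(BJ)/def2-SVP in the gas phase. The energy of the saddle point can be split into the cost of bending each partner and the interaction of the bent partners. The 27.9 kcal/mol of electronic energy to distort partner A, the 22.8 kcal/mol of electronic energy to distort partner B and the electronic interaction energy of -38.0 kcal/mol between them add up to the barrier of 12.7 kcal/mol in electronic energy above the separated molecules at B3LYP-D3(BJ)/def2-SVP in the gas phase. For the step as a whole, the calculation gives a barrier that comes to 16.0 kcal/mol above the separated molecules, in electronic energy at ωB97M-V/def2-TZVP//B3LYP-D3(BJ)/def2-SVP in the gas phase. The blind forecast of 28.0 kcal/mol for the barrier in electronic energy above the separated molecules at ωB97M-V/def2-TZVP//B3LYP-D3(BJ)/def2-SVP in the gas phase was 12.0 kcal/mol too high.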